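`c1ccc(Cc2cc[c:6]([N:8]=[N+:9]=[N-:7])[n:2]c2)cc1`

Note to self: read the drawing before anything else. C6 of a pyridine ring carries an azide group through N8, and the ring nitrogen N2 is the direct neighbour of C6. A benzyl group stands on the ring carbon para to C6. The step as drawn: `c1ccc(Cc2cc[c:6]([N:8]=[N+:9]=[N-:7])[n:2]c2)cc1>>c1ccc(Cc2cc[c:6]3[n:8][n:9][n:7][n:2]3c2)cc1`.

The step drawn here, read from left to right, is an azide-tetrazole ring closure.

The left side is one neutral molecule, a pyridine with two substituents, the azide and the benzyl group. The azide is an open chain of three nitrogens, N8, N9 and N7, with N8 bonded to C6 and N7 at the free end. As drawn, N9 has a formal plus charge and N7 a formal minus charge. N2 has two ring neighbours and carries no formal charge.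

The right side is one neutral molecule as well, an isomer of the left side, and it is drawn with no formal charges. It is a bicycle: a five-membered ring of four nitrogens and one carbon, fused to a six-membered ring.

No bond breaks in the drawing. The new bond is N2-N7, from the free end of the azide to the ring nitrogen. N2 now has three bonded neighbours: C6, N7 and its other ring carbon. C6 and N2 are the two atoms shared by both rings, and N8, N9 and N7 complete the five-membered ring between them. C6-N8, a single bond on the left, gains double-bond character on the right.

A reaction energy is the difference between the reactant and the product, each at its lowest located minimum; electronic energies in the gas phase are used throughout; both levels are run on one set of geometries, from B3LYP-D3(BJ)/def2-SVP.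

From M06-2X/def2-TZVP to ωB97M-V/def2-TZVP this step's reaction energy goes from -2.8 kcal/mol to -5.2 kcal/mol, a shift of -2.4 kcal/mol.

Over 401 counted steps of this class, shifts run from -2.9 kcal/mol to -2.2 kcal/mol in eight cases of ten, with a median of -2.4 kcal/mol; this step, one of those counted, lies inside that span.

Given a further step of the class, take 2.4 kcal/mol off its reaction energy at M06-2X/def2-TZVP to estimate the one at ωB97M-V/def2-TZVP, usually to within 0.5 kcal/mol, as far as that span reaches from the median; that margin is on the change of level alone.

On this step -2.8 kcal/mol less 2.4 kcal/mol gives -5.2 kcal/mol, which is the value computed at ωB97M-V/def2-TZVP to the tenth.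

How often such an estimate holds was counted on some computed cases of the class; for further cases it may hold less often.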